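Let us work through this one together, and we start with the drawing alone: `[OH+]=C([CH:3]=[CH2:1])/[CH:8]=[CH:2]/C(F)(F)F>>OC1=[CH:8][C@@H:2](C(F)(F)F)[CH2:1][CH+:3]1`. Take the reacting atoms one at a time. C2 carries the trifluoromethyl group and one hydrogen, and a double bond joins it to C8. C1 is a methylene end, and a double bond joins it to C3. C3 and C8 each carry one hydrogen, and both are bound to the same central carbon. What does that central carbon carry? The oxygen. And what is on the oxygen? A hydrogen and, as `[CH2:1]=[CH:3]C(=[OH+])/[CH:8]=[CH:2]/C(F)(F)F` is drawn, the formal positive charge. Now read along the backbone: C1, C3, the central carbon, C8, C2. That is five carbons in an open chain, with the oxygen on the middle one.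

Turn to the other side of the arrow, `OC1=[CH:8][C@@H:2](C(F)(F)F)[CH2:1][CH+:3]1`. The chain is closed, and the drawing has a five-membered ring. Which bonds have to change to get there? One new bond forms, C1-C2. C1-C3 drops to a single bond. C8-C2 drops to a single bond as well. What happens to the rest of the drawing? The carbon-oxygen bond drops to a single bond, the hydroxyl group stays on the central carbon, which is now drawn with a double bond to C8, and the positive charge is drawn on C3. C1 keeps its two hydrogens, and C2 keeps the trifluoromethyl group and is now drawn as a stereocentre.

That leaves you with some open questions. How high is the barrier on the way from the open chain to the ring? Where along the path does the transition state lie? And what does the new bond look like on either side of that point?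

We are about to use energies and bond orders, so you need two conventions. The level is B3LYP-D3(BJ)/def2-SVP in the gas phase and the energies are given in electronic energy, unless something else is named; a barrier is counted from the minimum at the reactant end of the path. Also, bond orders are Wiberg bond orders in the IAO basis.

The distance to watch is the gap between the two chain ends, C1 and C2. Stop at a point on the path and read that gap. At 26% of the stretch of the path in which the bonds change the electronic energy at B3LYP-D3(BJ)/def2-SVP in the gas phase is 14.4 kcal/mol above the minimum at the reactant end of the path, with C1-C2 at 2.44 Å (bond order 0.16).

Now move on to the top of the path. Where is it? The transition state lies at 55% of the stretch of the path in which the bonds change, and judged by how far the bond changes have come, the transition state is central. How high is it? The calculation finds a barrier in electronic energy above the minimum at the reactant end of the path at B3LYP-D3(BJ)/def2-SVP in the gas phase that comes to 19.0 kcal/mol. Beside it stands a barrier in electronic energy above the minimum at the reactant end of the path at ωB97M-V/def2-TZVP//B3LYP-D3(BJ)/def2-SVP in the gas phase that comes to 18.7 kcal/mol.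

Walk on past the top and keep your eye on the new bond. Where does it reach the middle of its change? C1-C2 is half changed at 61% of the stretch of the path in which the bonds change. Go on to a point on the descent towards the ring and read the same gap again. At 75% of the stretch of the path in which the bonds change the electronic energy at B3LYP-D3(BJ)/def2-SVP in the gas phase is 13.8 kcal/mol above the minimum at the reactant end of the path, with C1-C2 at 1.85 Å (bond order 0.72).

One thing remains for you to ask of the whole stretch: what shape does the path have? The path has a single stage.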